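What can be trusted before any energy is on hand? Only the drawing. In `N#Cc1c[cH:2][cH:9][cH:8][c:6]1[O:3][CH2:5][CH:10]=[CH2:11]` the ether oxygen O3 sits on ring carbon C6 and carries an allyl chain, C5 to C10 to C11. One neighbour of C6 in the ring bears the cyano group. The other neighbour is C8, which bears only a hydrogen. In `N#CC1=C[CH:2]=[CH:9][C@@H:8]([CH2:11][CH:10]=[CH2:5])[C:6]1=[O:3]` the chain hangs on C8 by its other end. So O3-C5 breaks and C8-C11 forms, C6-O3 rises to a double bond, C5-C10 rises to a double bond, and C10-C11 drops to a single bond. Six labelled atoms, O3, C6, C8, C11, C10 and C5, make up the ring at the saddle point, which has the boat shape.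

How high should the climb be? The forecaster reasoned that the benzene ring's special stabilisation is given up along the way, and that the boat arrangement would add a penalty on top. It thought that the cyano group would change the barrier only slightly. For the reaction energy, the forecaster argued that the loss of the benzene ring should cost energy, and that the new carbonyl group and the new carbon-carbon single bond would pay back only a part of it.

What must be fixed before a number means anything? The convention: unless something else is named, an energy here is an electronic energy at ωB97M-V/def2-TZVP on geometries from B3LYP-D3(BJ)/def2-SVP in the gas phase, and a barrier is counted from the reactant at its lowest located minimum. Under that convention the saddle point stands at a barrier of 44.5 kcal/mol in electronic energy above the reactant at its lowest located minimum at ωB97M-V/def2-TZVP//B3LYP-D3(BJ)/def2-SVP in the gas phase. On the height of the climb, the blind forecast of 38.0 kcal/mol for the barrier in electronic energy above the reactant at its lowest located minimum at ωB97M-V/def2-TZVP//B3LYP-D3(BJ)/def2-SVP in the gas phase came out 6.5 kcal/mol too low. The product side comes next, with a reaction energy of 11.5 kcal/mol in electronic energy between the separate, relaxed molecules of the two sides at ωB97M-V/def2-TZVP//B3LYP-D3(BJ)/def2-SVP in the gas phase. The blind forecast of 8.0 kcal/mol for the reaction energy in electronic energy between the separate, relaxed molecules of the two sides at ωB97M-V/def2-TZVP//B3LYP-D3(BJ)/def2-SVP in the gas phase came out 3.5 kcal/mol too low.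

Does the starting point of the count matter? There is a second one, the minimum in which the path itself ends on the reactant side, and from it the calculation has a barrier of 43.8 kcal/mol in electronic energy above the minimum at the reactant end of the path at ωB97M-V/def2-TZVP//B3LYP-D3(BJ)/def2-SVP in the gas phase.

And what does the choice of level do on unchanged geometries? Side by side, on the geometries optimised at B3LYP-D3(BJ)/def2-SVP, the saddle point's and those of the minima on both sides, the barrier in electronic energy above the reactant at its lowest located minimum in the gas phase comes to 37.3 kcal/mol at B3LYP-D3(BJ)/def2-SVP, 41.3 kcal/mol at PBE0-D3(BJ)/def2-SVP, 39.7 kcal/mol at PBE0-D3(BJ)/def2-TZVP, 42.2 kcal/mol at ωB97X-D/6-311+G(d,p) and 44.5 kcal/mol at ωB97M-V/def2-TZVP. Measured as shifts against the geometry's own level, set against B3LYP-D3(BJ)/def2-SVP, PBE0-D3(BJ)/def2-SVP//B3LYP-D3(BJ)/def2-SVP raises the barrier, counted from the reactant at its lowest located minimum, by 4.0 kcal/mol, both in electronic energy in the gas phase. With that functional in the other basis, set against B3LYP-D3(BJ)/def2-SVP, PBE0-D3(BJ)/def2-TZVP//B3LYP-D3(BJ)/def2-SVP raises the barrier, counted from the reactant at its lowest located minimum, by 2.4 kcal/mol, both in electronic energy in the gas phase. For the remaining level with a shift of its own, set against B3LYP-D3(BJ)/def2-SVP, ωB97X-D/6-311+G(d,p)//B3LYP-D3(BJ)/def2-SVP raises the barrier, counted from the reactant at its lowest located minimum, by 5.0 kcal/mol, both in electronic energy in the gas phase.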